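How far does the barrier of this step shift between two kinds of calculation, and what do I allow for on the next step of its kind?

Start with the structures, and with the groups on the reacting atoms: `c1ccc([N-:9][N+:5]#[CH:6])cc1.c1csc([CH:2]=[O:3])c1>>c1ccc([N:9]2[N:5]=[CH:6][O:3][C@H:2]2c2cccs2)cc1`. The step drawn here, read from left to right, is a 1,3-dipolar cycloaddition of a nitrile imine to a carbonyl group.

In the nitrile imine, the three reacting atoms are C6, N5 and N9. C6 is the end carbon: it bears one hydrogen and is joined to N5 by a triple bond. N5 carries a formal positive charge and has no substituent of its own. N9, at the other end of the chain, carries a formal negative charge and bears a phenyl ring. One end of the chain therefore has a hydrogen as its only substituent, and the other has an aryl group.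

The other molecule is an aldehyde. Its carbonyl carbon, C2, is double-bonded to O3 and bears one hydrogen and a thiophene ring, attached through the ring carbon next to sulfur. O3 bears no other group.

Two bonds form in this step. C6-O3 forms between the end carbon and the carbonyl oxygen, and N9-C2 forms between the phenyl-bearing nitrogen and the carbonyl carbon. O3-C2 drops to a single bond. C6-N5, a triple bond in the nitrile imine, is drawn as a double bond in the product.

The product contains a new ring running through C2, O3, C6, N5 and N9, and it has no formal charges. C6 now bears O3, and C2, a stereocentre as drawn, bears O3, N9, its hydrogen and the thiophene ring.

Barriers from the separated molecules, in electronic energy, in the gas phase, on geometries optimised at B3LYP-D3(BJ)/def2-SVP. This step's barrier is 13.8 kcal/mol at B3LYP/def2-SVP and 2.0 kcal/mol at B3LYP-D3(BJ)/def2-SVP: it moves by -11.8 kcal/mol. Over 39 steps of the class, computed alike, that change has a median of -6.7 kcal/mol; its middle eight tenths run from -8.2 kcal/mol to -4.3 kcal/mol: this step lies under the lower end of that span. What to allow for on a next step of this class computed alike: 2.4 kcal/mol around the barrier at B3LYP/def2-SVP with the class's median added, as in eight of ten or more of these steps. On this step itself 13.8 kcal/mol with the median added gives 7.1 kcal/mol, 5.1 kcal/mol from the 2.0 kcal/mol at B3LYP-D3(BJ)/def2-SVP: outside that allowance; with nothing added the two barriers lie 11.8 kcal/mol apart; this step is one of the 39 steps counted.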